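`C[S:3]C.COC(=O)[CH2:4][Br:5]`

Notes to self on this one. S3 sits between two methyl groups and carries no charge as drawn. C4 is a methylene carbon with Br5 on it and, next to it, the carbonyl carbon of a methyl ester.

The step as drawn: `C[S:3]C.COC(=O)[CH2:4][Br:5]>>COC(=O)[CH2:4][S+:3](C)C.[Br-:5]`

On the right, S3 carries three carbons and a positive formal charge, and Br5 stands alone as a negative bromide. As drawn, from left to right, this step is a bimolecular alkylation of a sulfide by an alkyl halide to a sulfonium salt. Two bonds change: S3-C4 forms and C4-Br5 breaks, in the same step.

From the structures alone one would expect sulfur to attack C4 from the side opposite Br5. The forecaster reasoned that the ester group should make C4 a good substitution site. It thought the carbonyl could accept electron density at the transition state. Bromide was expected to be a good leaving group. The forecaster argued that a neutral nucleophile and an anionic leaving group would create charge along the path. It expected the polar medium to stabilize that charge and lower the barrier. The forecaster concluded that these features should keep the barrier moderate.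

On the sequence of the two bonds, the forecaster pictured sulfur as a large and polarizable nucleophile whose bond to carbon would stay long. It expected C4-Br5 to run ahead of S3-C4 along the path. With a neutral nucleophile and an ion pair at the far end, the transition state should sit near the middle. The two bond changes were expected to be coupled, and the forecaster concluded that the path should run in a single stage with no intermediate.

Now the calculation: what follows is electronic energy at B3LYP-D3(BJ)/ma-def2-SVP (with p functions on hydrogen) in a conductor-like polarizable continuum model of acetonitrile wherever nothing else is named, with each barrier counted from the complex of the two partners; the geometries were optimised in that medium too. By bond order is meant the Wiberg bond order in the IAO basis.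

For S3-C4 and C4-Br5, at 27% of the stretch of the path in which the bonds change the electronic energy at B3LYP-D3(BJ)/ma-def2-SVP (with p functions on hydrogen) in a conductor-like polarizable continuum model of acetonitrile is 9.2 kcal/mol above the complex of the two partners, with S3-C4 at 2.66 Å (bond order 0.19), C4-Br5 at 2.29 Å (0.68).

Where does the transition state lie? The transition state comes at 47% of the stretch of the path in which the bonds change. The blind forecast that the transition state would be central holds: the two forming and breaking bonds have made 47% of their change in bond order at the transition state, on average: by that measure (under 40% early, over 60% late) it is central; where it lies on the way, in per cent of the stretch, is another measure.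

How high is that saddle point? It has a barrier of 18.6 kcal/mol in electronic energy above the complex of the two partners at ωB97M-V/def2-TZVP//B3LYP-D3(BJ)/ma-def2-SVP (with p functions on hydrogen) in a conductor-like polarizable continuum model of acetonitrile. Beside it stands a barrier of 11.9 kcal/mol in electronic energy above the complex of the two partners at B3LYP-D3(BJ)/ma-def2-SVP (with p functions on hydrogen) in a conductor-like polarizable continuum model of acetonitrile. The blind forecast of 14.0 kcal/mol for the barrier in electronic energy above the complex of the two partners at B3LYP-D3(BJ)/ma-def2-SVP (with p functions on hydrogen) in a conductor-like polarizable continuum model of acetonitrile lies 2.1 kcal/mol over the calculated value.

Do the two bonds change together or one after the other? C4-Br5 reaches half of its change at 45% of the stretch of the path in which the bonds change. S3-C4 reaches half of its change at 55% of that stretch. On the sequence: the blind forecast that C4-Br5 would change before S3-C4 along the path has the numbers leaning for it: they put C4-Br5 ahead, though not by enough on every measure for a firm call. As for the shape of the path, the forecast that the path would run in one stage holds: the path runs in one stage.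

Back to S3-C4 and C4-Br5: at 97% of the stretch of the path in which the bonds change the electronic energy at B3LYP-D3(BJ)/ma-def2-SVP (with p functions on hydrogen) in a conductor-like polarizable continuum model of acetonitrile is 1.6 kcal/mol below the complex of the two partners, with S3-C4 at 1.94 Å (bond order 0.87), C4-Br5 at 2.95 Å (0.05).

At 97% of that stretch the path is not yet at its end: the energy there lies 5.3 kcal/mol above the minimum at the product end of the path. The calculation gives a -6.9 kcal/mol reaction energy in electronic energy between the minima at the two ends of the path at B3LYP-D3(BJ)/ma-def2-SVP (with p functions on hydrogen) in a conductor-like polarizable continuum model of acetonitrile.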